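`COC[C:3]1([C:2](=O)[N:4]=[N+:8]=[N-:6])CC1>>COC[C:3]1([N:4]=[C:2]=O)CC1.[N:8]#[N:6]`

`COC(OC)[C:3]1([C:2](=O)[N:4]=[N+:8]=[N-:6])CC1>>COC(OC)[C:3]1([N:4]=[C:2]=O)CC1.[N:8]#[N:6]`

As drawn, from left to right, either reaction is a Curtius rearrangement.

Same in the methoxymethyl member and the dimethoxymethyl member: each reactant is an acyl azide on a three-membered carbon ring. The quaternary ring carbon is C3. It carries the carbonyl carbon C2, and C2 carries the azide chain, which runs from N4 through N8 to the terminal N6.

The bond changes are shared by both reactions: C3-N4 forms, C3-C2 breaks and N4-N8 breaks. C2-N4 rises to a double bond, and N8-N6 to a triple bond. So C3 ends up bonded to N4 in place of C2, and N4 and C2 with its oxygen make up an isocyanate group on the ring. N8 and N6 leave as molecular nitrogen. Each reaction therefore gives two products: a cyclopropyl isocyanate and molecular nitrogen.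

The one thing changed is the group on C3, so it sits directly on an atom that gains one bond and loses another. In the methoxymethyl member it is a methylene carbon bearing one methoxy group. In the dimethoxymethyl member it is a carbon bearing one hydrogen and two methoxy groups. None of this group's own bonds forms or breaks in the drawing, and it stays on C3 in the isocyanate.

No structure is optimised anew in the solvent model: the geometries are the gas-phase ones; the zero of both barriers is the reactant at its lowest located minimum; electronic energy and the level B3LYP-D3(BJ)/def2-SVP apply to every barrier here; no lower barrier is named where the two lie within 1.0 kcal/mol.

In the gas phase the barrier is 41.2 kcal/mol for the methoxymethyl member and 38.0 kcal/mol for the dimethoxymethyl member, a gap of 3.2 kcal/mol with the dimethoxymethyl member as the lower.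

In a conductor-like polarizable continuum model of acetonitrile one finds a barrier of 38.8 kcal/mol for the methoxymethyl member and of 37.0 kcal/mol for the dimethoxymethyl member, a gap of 1.8 kcal/mol with the dimethoxymethyl member as the lower.

Between the gas phase and the conductor-like model of acetonitrile the two barriers move by -2.4 kcal/mol (the methoxymethyl member) and -1.0 kcal/mol (the dimethoxymethyl member); the gap, the dimethoxymethyl member's barrier less the methoxymethyl member's, goes from -3.2 kcal/mol to -1.8 kcal/mol: a move of 1.4 kcal/mol.

Among 238 counted pairs that 183 reactions of the class form, the sizes of the moves have these medians: 1.4 kcal/mol for a barrier, 0.3 kcal/mol for a gap; for eight of ten gaps the move is 0.7 kcal/mol or less; taken over the 100 pairs whose gap is called in the gas phase: the same order in the conductor-like model of acetonitrile in 85, the other order in none, too close to call in 15; this pair is one of those counted.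

With a further pair of the class in view, carry the gap over from the gas phase to the conductor-like model of acetonitrile unchanged and allow 0.7 kcal/mol, which covers eight cases of ten; a single barrier is another matter: its median move, 1.4 kcal/mol, is at least twice the gap's, 0.3 kcal/mol; none of these numbers says how accurate the continuum model is.

For this pair the gap's move is 1.4 kcal/mol: beyond the 0.7 kcal/mol that covers eight cases of ten; the pair's order holds: the dimethoxymethyl member has the lower barrier in the gas phase and in the conductor-like model of acetonitrile.

How often such an estimate holds was counted on some computed cases of the class; for further cases it may hold less often.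

On the same geometries the more reliable ωB97M-V/def2-TZVP gives gas-phase barriers of 32.3 kcal/mol for the methoxymethyl member and 30.1 kcal/mol for the dimethoxymethyl member. In acetonitrile, by the same solvent shifts as above, they become 29.9 kcal/mol for the methoxymethyl member and 29.1 kcal/mol for the dimethoxymethyl member, so there the two barriers are too close to rank.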